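`FC(F)(F)[C:7]#[N+:8][S-:5].FC(F)(F)/[N:1]=[CH:4]/c1ccccc1>>FC(F)(F)[C:7]1=[N:8][S:5][C@H:4](c2ccccc2)[N:1]1C(F)(F)F`

`[CH:7]#[N+:8][S-:5].FC(F)(F)/[N:1]=[CH:4]/c1ccccc1>>FC(F)(F)[N:1]1[CH:7]=[N:8][S:5][C@H:4]1c1ccccc1`

One class holds both reactions shown: taken from left to right as drawn, either one is a 1,3-dipolar cycloaddition of a nitrile sulfide to an imine.

The single change between the two structures is the group on C7: the trifluoromethyl member carries a trifluoromethyl group there, the hydrogen member a hydrogen atom. On the left-hand side of each reaction stand two molecules. One is the nitrile sulfide, a chain of C7, N8 and S5 with a triple bond C7-N8, a formal positive charge on N8 and a formal negative charge on S5. The other, common to both members, is the imine, with a double bond N1-C4, a trifluoromethyl group on N1, and a phenyl group and a hydrogen atom on C4. On the right-hand side of each reaction stands one molecule, and it holds a five-membered ring. This ring runs from C7 through N8, S5, C4 and N1 back to C7. The new bonds are C7-N1 and S5-C4, and no bond of the left-hand side is gone. C7-N8 is drawn triple on the left-hand side and double on the right-hand side, and N1-C4 drops to a single bond. The formal charges on N8 and S5 are absent from the right-hand side. The changed group sits directly on an atom whose bonds change: C7 bears it beside N8 on the left-hand side, and beside N8 and N1 on the right-hand side. S5 and C4, the atoms of the other new bond, lie further off.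

Only the medium changes; the reaction energies stay electronic and at B3LYP-D3(BJ)/def2-SVP; the structures of reactants and products were optimised once, in the gas phase, and both media use them; which member has the lower, that is the more negative, reaction energy is said only for differences above 1.0 kcal/mol; right-hand side less left-hand side, taken between the separate, relaxed molecules of the two sides: that is either member's reaction energy.

In the gas phase the trifluoromethyl member shows a reaction energy of -39.7 kcal/mol, the hydrogen member one of -38.8 kcal/mol; the two differ by 0.9 kcal/mol: too close to call.

The trifluoromethyl member's reaction energy in a conductor-like polarizable continuum model of acetonitrile amounts to -38.8 kcal/mol, the hydrogen member's to -35.0 kcal/mol: a difference of 3.8 kcal/mol, and the trifluoromethyl member lies lower.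

Run the hydrogen member's reaction forwards and the trifluoromethyl member's backwards, on paper: the energy of that exchange is the hydrogen member's reaction energy less the trifluoromethyl member's.

Putting the conductor-like model of acetonitrile in place of the gas phase shifts the trifluoromethyl member's reaction energy by +0.9 kcal/mol and the hydrogen member's by +3.8 kcal/mol; the difference reads +0.9 kcal/mol in the gas phase and +3.8 kcal/mol in the conductor-like model of acetonitrile and so changes by 2.9 kcal/mol.

For 67 pairs from 56 reactions of the class, a reaction energy shifts by 2.6 kcal/mol in the median, a difference by 1.8 kcal/mol (sizes only); eight in ten differences change by 2.4 kcal/mol at most; ranking is possible in the gas phase for 51 pairs: in the conductor-like model of acetonitrile the ranking comes out the same in 48, opposite in 1, too close to call in 2; this pair was itself counted.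

If the pair is a new one of this class, carry the difference in the gas phase over unchanged; eight times out of ten the difference in the conductor-like model of acetonitrile lies within 2.4 kcal/mol of that; the lower member stays the lower in 48 of 51 pairs that can be ranked; for a single reaction energy the median shift is 2.6 kcal/mol, above the difference's 1.8 kcal/mol yet under two times that; what is measured is the change of medium, not the error of the continuum model.

In this pair the difference changes by 2.9 kcal/mol, outside the rule's 2.4 kcal/mol; and a ranking is possible in the conductor-like model of acetonitrile (the trifluoromethyl member lower) but not in the gas phase.

How often such an estimate holds was counted on some computed cases of the class; for further cases it may hold less often.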